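Let us take stock of the bonds, and you can follow along on the labelled reaction `[OH:7][CH3:5].CC(N)[C:1](N)=[O:8]>>[O:7]=[CH2:5].CC(N)[CH:1](N)[OH:8]`. Two bonds have to be made: C1-H5 forms, and O8-H7 forms. Two bonds have to be given up: C5-H5 breaks, and O7-H7 breaks. Beside these four, C5-O7 rises to a double bond, and C1-O8 drops to a single bond.

Who are the two molecules? One is `[CH3:5][OH:7]`, which carries H7 on its oxygen O7 and H5 on its carbon C5. The other is `CC(N)[C:1](N)=[O:8]`, whose carbonyl carbon is C1 and whose carbonyl oxygen is O8. What do they turn into? They turn into `[CH2:5]=[O:7]` and `CC(N)C(N)O`. Two hydrogen atoms change hands, then, H5 from carbon to carbon and H7 from oxygen to oxygen.

Now trace the reacting atoms with your finger: C1, H5, C5, O7, H7, O8, and back to C1. That is a ring of six atoms, and it is the ring that the reacting atoms form at the transition state.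

Here are the questions to carry with you. Does the path have one stage or several? Where along it does the transition state lie? How far has each of the four bonds come there? And how high is the barrier?

You need two conventions for what is coming. Note that by bond order is meant the Wiberg bond order in the IAO basis, by charge the IAO charge. Note also that energies are given in electronic energy at B3LYP-D3(BJ)/def2-SVP in the gas phase, unless something else is named, and a barrier is counted from the complex of the two partners.

Start at the reactant end and look at the two hydrogens. How close is H5 to C1, and how close is H7 to O8, while each still sits on its old partner? In the calculation, 1% into the stretch of the path in which the bonds change, the electronic energy at B3LYP-D3(BJ)/def2-SVP in the gas phase stands at 10.5 kcal/mol above the complex of the two partners; C1-H5 is 2.02 Å long (bond order 0.03), O8-H7 is 1.58 Å long (0.13), C5-H5 is 1.10 Å long (0.93), O7-H7 is 0.97 Å long (0.74).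

Is there a resting place somewhere between the two ends? According to the computed profile, the path has a single stage.

Where is the top, then? Following the energy along the path, you find that the transition state lies at 46% of the stretch of the path in which the bonds change. How is that place to be judged by the bonds themselves? The bond orders say that judged by how far the bond changes have come, the transition state is late.

Next compare the two hydrogens at that top. For the pair that holds H7, O8-H7 and O7-H7 are about equally far along at the transition state. For the pair that holds H5, C5-H5 and C1-H5 are about equally far along at the transition state. And across the two pairs? Here at the transition state, O8-H7 is further along than C1-H5, and at the transition state, O7-H7 is further along than C5-H5.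

Move on past the top and look again at the same four distances. Where do H5 and H7 stand now, and what is the energy there? On the product side, 75% into the stretch of the path in which the bonds change, the electronic energy at B3LYP-D3(BJ)/def2-SVP in the gas phase stands at 40.8 kcal/mol above the complex of the two partners; C1-H5 is 1.16 Å long (bond order 0.78), O8-H7 is 0.99 Å long (0.76), C5-H5 is 1.71 Å long (0.14), O7-H7 is 1.67 Å long (0.10).

That leaves the height of the barrier. The optimised structures yield a 46.0 kcal/mol barrier in electronic energy above the complex of the two partners at B3LYP-D3(BJ)/def2-SVP in the gas phase. Beside it, on the same geometries, stands a 49.8 kcal/mol barrier in electronic energy above the complex of the two partners at ωB97M-V/def2-TZVP//B3LYP-D3(BJ)/def2-SVP in the gas phase.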